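`C/[N+:2]([O-:9])=[CH:1]/C#N.FC(F)(F)[C:7]#[CH:8]`

Two new bonds have to be made here: C1-C8 forms and O9-C7 forms. No bond has to break outright. In the same step C1-N2 drops to a single bond, and the triple bond C8-C7 drops to a double bond. N2-O9 is drawn as a single bond on both sides of the equation, and N2 and O9 stay joined in the product.

One starting material is the nitrone `C/[N+:2]([O-:9])=[CH:1]/C#N`. Its reacting stretch is three atoms long: C1, N2 and O9. C1 carries one hydrogen and a cyano group. N2 carries a methyl group and a formal positive charge. O9 carries a formal negative charge and has no other neighbour.

The other starting material is the terminal alkyne `FC(F)(F)[C:7]#[CH:8]`. C7 carries the trifluoromethyl group, and C8 carries one hydrogen.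

The product `C[N:2]1[O:9][C:7](C(F)(F)F)=[CH:8][C@@H:1]1C#N` has a five-membered ring of one nitrogen, one oxygen and three carbons, and it is drawn with no formal charges. Going round the ring, N2 is bonded to O9, O9 to C7, C7 to C8, C8 to C1, and C1 to N2. The methyl group stays on N2. The trifluoromethyl group stays on C7, which is now bonded to the ring oxygen and forms one end of the ring's double bond. C8 forms the other end and keeps its hydrogen. The cyano group stays on C1, which sits between N2 and C8 and keeps its hydrogen. C1 is drawn as a stereocentre, with four different groups around it. The cyano and trifluoromethyl groups are drawn unchanged, and C8 stands between the two ring carbons that carry them.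

A card of this reaction's class is counted over 34 reactions that we have computed ourselves, each with a path that joins its two ends; each is, as drawn, a 1,3-dipolar cycloaddition of a nitrone to an alkyne; all of them are computed here along the path that bonds the substituted carbon of the alkyne to the oxygen end of the dipole, and vary in the group on the nitrone's carbon and in the group on the triple bond. The level is ωB97M-V/def2-TZVP//B3LYP-D3(BJ)/def2-SVP in the gas phase, the energies are electronic, and a barrier counts from the separated molecules. The card's barriers have a median of 10.7 kcal/mol; eight of ten lie between 8.3 kcal/mol and 14.9 kcal/mol. As an estimate for a member left out, the median of the others has a mean absolute error of 1.8 kcal/mol; for 65% of the members it lies within two kcal/mol. The card's estimate for this reaction, made without it, comes to 10.7 kcal/mol. The barrier from the calculation itself is 11.8 kcal/mol. Against the card's middle eight tenths this barrier lies inside the span. At 1.1 kcal/mol too low, the estimate's miss is smaller than the card's mean error of 1.8 kcal/mol. At the saddle point, C1-C8 measures 2.05 Å to 2.23 Å in eight of ten of the card's reactions, 2.17 Å by the card's estimate and 2.24 Å in the calculation; O9-C7 measures 2.03 Å to 2.27 Å in eight of ten of the card's reactions, 2.11 Å by the card's estimate and 2.04 Å in the calculation. As judged by how far its bonds have changed, the saddle point is early.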